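A methyl ester and a trimethylsilylmethyl group stand at the two ends of the reacting chain in `CO[C:4](=[O:9])[CH-:6][N+:7]#[C:5]C[Si](C)(C)C>>CO[c:4]1[o:9][c:5](C[Si](C)(C)C)[n:7][cH:6]1`. As drawn, from left to right, this step is a ring closure of a C-acyl nitrile ylide to an oxazole. The left side is one open-chain molecule carrying two formal charges: minus on C6, plus on N7. C6 bears one hydrogen and is joined to the ester carbon C4, which holds the carbonyl oxygen O9 and a methoxy group. N7 is joined by a triple bond to C5, and C5 bears the methylene carbon of the trimethylsilylmethyl group, a carbon bonded to a silicon with three methyl groups. The right side is one neutral molecule, an oxazole, with a ring of five atoms. The one new bond is C5-O9, which closes the ring. No bond breaks as drawn; the other changes are changes of bond type. C4-O9 drops to a single bond. C6-C4 rises to a double bond. C5-N7 drops from a triple to a double bond. The two formal charges are gone on the product side. C4 is now a ring carbon bearing the methoxy group, and C5 stands between O9 and N7 with the methylene carbon attached. By reaction energy is meant the difference between the reactant and the product, each at its lowest located minimum; the energies are electronic, in the gas phase; the two levels differ in how the energy is computed, not in the structures: the geometries are those of B3LYP-D3(BJ)/def2-SVP. For this step the calculation gives a reaction energy of -15.3 kcal/mol at B3LYP-D3(BJ)/def2-SVP and of -24.0 kcal/mol at ωB97M-V/def2-TZVP; the shift is -8.7 kcal/mol. Within the class, over 54 counted steps, the median shift is -7.9 kcal/mol, with eight of ten between -8.7 kcal/mol and -6.6 kcal/mol; this step, one of those counted, lies at the lower end of that span. On a further step of the class, take 7.9 kcal/mol off its reaction energy at B3LYP-D3(BJ)/def2-SVP to estimate the one at ωB97M-V/def2-TZVP, give or take 1.3 kcal/mol, as far as that span reaches from the median; the margin is on the shift between the two levels alone, not on how accurate either level is. On this step: -15.3 kcal/mol less 7.9 kcal/mol gives -23.2 kcal/mol; the value computed at ωB97M-V/def2-TZVP is -24.0 kcal/mol; the two values lie 0.8 kcal/mol apart, inside the margin; taken over unchanged, the value at B3LYP-D3(BJ)/def2-SVP would lie 8.7 kcal/mol from the one at ωB97M-V/def2-TZVP.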